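In `C[Se@:5](=[O:1])[C:7]1(C(=O)C(F)(F)F)CC[CH2:2]1>>C[Se:5][OH:1].O=C(C(F)(F)F)[C:7]1=[CH:2]CC1`, the bond to be made is H2-O1, and the bonds to be broken are H2-C2 and C7-Se5. The step drawn here, read from left to right, is a selenoxide syn elimination. The reactant `C[Se@:5](=[O:1])[C:7]1(C(=O)C(F)(F)F)CC[CH2:2]1` has selenium at Se5, which bears a methyl group, the oxygen O1 and the ring carbon C7; Se5 is drawn as a stereocentre. C7 belongs to a four-membered carbocycle and carries a trifluoroacetyl group beside Se5, which leaves it with no hydrogen. The neighbouring ring carbon C2 is a methylene group, and H2 is one of its two hydrogens. At the saddle point the reacting atoms O1, H2, C2, C7 and Se5 form a ring of five atoms. Two products separate. In `C[Se:5][OH:1]`, Se5-O1 drops to a single bond, and O1 now bears the former H2. In `O=C([C:7]1=[CH:2]CC1)C(F)(F)F`, C2-C7 rises to a double bond inside the four-membered ring, with the trifluoroacetyl group on C7 and one hydrogen on C2. Electronic energies in the gas phase, barriers from the reactant at its lowest located minimum; both levels on geometries from B3LYP-D3(BJ)/def2-SVP. This step's barrier is 15.1 kcal/mol at B3LYP-D3(BJ)/def2-SVP and 24.9 kcal/mol at ωB97M-V/def2-TZVP: it moves by +9.8 kcal/mol. The median move among 151 steps of its class computed alike is +7.8 kcal/mol; eight of ten of those steps lie between +6.2 kcal/mol and +9.4 kcal/mol: this step lies over the upper end of that span. Take what B3LYP-D3(BJ)/def2-SVP gives for the barrier of a next step computed alike, add the class's median, and the result estimates the ωB97M-V/def2-TZVP barrier within an allowance of 1.6 kcal/mol: in eight of ten cases or more a counted step stayed within the allowance. With no median added, this step's two barriers, 15.1 kcal/mol and 24.9 kcal/mol, are 9.8 kcal/mol apart; the sum with the median, 22.9 kcal/mol, is 2.0 kcal/mol off, outside the allowance. This step is not among the 151 steps counted.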